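At the reactant end of the path, before any bond has started to change, one molecule stands: `CC[C:1]#[N+:4][N-:9][C:8](c1ccccc1)=[O:2]`. At the other end stands its isomer: `CC[c:1]1[n:4][n:9][c:8](-c2ccccc2)[o:2]1`. The step drawn here, read from left to right, is a ring closure of an N-acyl nitrile imine to a 1,3,4-oxadiazole.

What does the reactant carry at its reacting atoms? C1 bears the ethyl group and is joined to N4 by a triple bond. N4 carries the formal positive charge and is joined by a single bond to N9, which carries the formal negative charge. N9 is joined by a single bond to C8, the carbonyl carbon. C8 holds O2 by a double bond and bears the phenyl group. The reacting chain therefore runs C1, N4, N9, C8, O2, with the ethyl group on the carbon at one end and the phenyl group on the carbon next to the oxygen at the other end.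

Which atoms meet? C1 and O2 are the two ends of that chain, so a ring closes. C1-O2 forms, and it is the one new bond of the step. Nothing breaks: every pair of atoms joined in the reactant stays joined in the product.

What becomes of the bonds already present? C8-O2 drops to a single bond. N9-C8 rises to a double bond. C1-N4 drops from a triple bond to a double bond. The formal charges on N4 and N9 are gone from the drawn product, where both nitrogens are neutral ring atoms.

What does the product look like? Its new ring has five atoms: two carbons, two nitrogens and one oxygen. The two nitrogens stand side by side in it, and the oxygen stands opposite them, joined to both carbons. The ethyl group stays on C1 and the phenyl group stays on C8, and each ring carbon bears one such group.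

One question remains for this path from the open chain to the ring: at the saddle point, how far has C1-O2 come?

At B3LYP-D3(BJ)/def2-SVP in the gas phase: electronic energies, counted from the minimum at the reactant end of the path; a bond's progress is the share made of its change in Wiberg bond order between the path's two ends. The barrier comes to 6.2 kcal/mol, the reaction energy to -32.1 kcal/mol. At the saddle point C1-O2 measures 2.33 Å (bond order 0.20). At the saddle point the forming bond has come 15% of its way; its class, 97 steps computed alike, has a median of 16%, with eight of ten from 15% to 17%: this step lies at the lower edge of that span, within a point of its end. Cut in two at their median reaction energy, -31.8 kcal/mol, these steps stand so: the more downhill half has its saddle points at a median of 16%, the other half at 16%: within a point of each other: in this class the two halves do not part; this step is of the more downhill half. Three classes, computed alike and ordered by their median reaction energies, each with that median and, behind it, the median of how far the bonds have come at its saddle points: a 1,3-dipolar cycloaddition of a nitrile imine to an alkene, 281 steps: -56.1 kcal/mol, 23%; this step's class, 97 steps: -31.8 kcal/mol, 16%; a selenoxide syn elimination, 73 steps: -6.7 kcal/mol, 46%. Eight of ten or more of the steps of this step's class keep within one point of its median; allow for as much on a next step of the class. On the same geometries the more reliable ωB97M-V/def2-TZVP gives this step a reaction energy of -39.9 kcal/mol. At ωB97M-V/def2-TZVP the median reaction energy for this step's class would be about -41 kcal/mol in place of -31.8 kcal/mol.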